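Let us begin with what the forecaster could see and what it could not. It saw the two structures, the bonds that change, the level, the medium and the question asked, and it saw no number of the calculation. We put the same drawing on the board: `Cl[C:7]#[N+:3][O-:6].CN(C)[C:2]#[C:9]C>>CN(C)[c:2]1[c:7](Cl)[n:3][o:6][c:9]1C`. The step drawn here, read from left to right, is a 1,3-dipolar cycloaddition of a nitrile oxide to an alkyne. Partner A is `[O-:6][N+:3]#[C:7]Cl`, which bears N3, O6 and C7, and partner B is `C[C:9]#[C:2]N(C)C`, which bears C2 and C9.

Reading the drawing, we see two bonds form, C7-C2 and O6-C9. C7 carries the chlorine, C2 carries the dimethylamino group and C9 carries the methyl group. The product holds a five-membered ring.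

The forecaster reasoned that the amino group would push electron density through the triple bond. It reasoned that C9 would be the nucleophilic end and C2 the less nucleophilic one. The forecaster expected C7 to be electrophilic and O6 to carry the negative charge. To the forecaster, the best charge match would join C7 to C9 and O6 to C2. The drawn pairing would then be the mismatched one, and it should be unable to profit fully from the amino group. The forecaster concluded that the barrier would stand clearly above that of the opposite pairing. The chlorine on C7 should keep that carbon reactive, and the barrier should stay within bounds. The forecaster argued that neither pairing would be strongly driven by charge, and it expected only moderate asynchrony. It expected the carbon-carbon bond to be somewhat shorter at the transition state, with the carbon-oxygen bond longer. Both forming bonds should stand well above their final lengths, which would place the transition state in a central position.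

Now we turn to the calculation. Along the reaction coordinate, the path runs in one stage. We stop at the saddle point, where the reacting atoms form a ring of five atoms. We start with the carbon-carbon contact, and the optimised structure has C7-C2 measuring 2.45 Å at the transition state. The forecast of 2.20 Å for C7-C2 proved 0.25 Å too short. The carbon-oxygen contact comes with O6-C9 measuring 2.26 Å. The forecast of 2.40 Å for O6-C9 proved 0.14 Å too long, which counts as a hit. For a yardstick, the ring at the close of the path has C7-C2 measuring 1.44 Å at the product end of the path and O6-C9 measuring 1.35 Å.

Next we ask how much bonding each contact carries; the bond orders are of Wiberg's kind, in the IAO basis and the charges are IAO charges, at B3LYP-D3(BJ)/def2-SVP. At the saddle point we write down a C7-C2 bond order of 0.20 at the transition state and an O6-C9 bond order of 0.21. Inside the partners themselves the same structure has an N3-O6 bond order of 1.42, a C7-N3 bond order of 2.03 and a C2-C9 bond order of 2.43. Now the progress of the new bonds: C7-C2 stands at 17% of its change in bond order, and O6-C9 stands at 18% of its change in bond order. O6-C9 and C7-C2 are about equally far along at the transition state. The two forming bonds have made 18% of their change in bond order on average at the transition state. The blind forecast that the transition state would be central does not hold: this is an early transition state.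

What passes between the partners on the way up? Partner B has given up 0.14 e of charge at the transition state, and partner A has taken up 0.14 e of charge at the transition state. For the separate partners we note the HOMO of partner B at -5.2 eV at B3LYP-D3(BJ)/def2-SVP and the LUMO of partner A at -0.4 eV at B3LYP-D3(BJ)/def2-SVP. The gap from the HOMO of partner B to the LUMO of partner A at B3LYP-D3(BJ)/def2-SVP, 4.8 eV, is smaller than the gap from the HOMO of partner A to the LUMO of partner B at B3LYP-D3(BJ)/def2-SVP, 8.7 eV.

Energies remain for the end of the board. Here the level is ωB97M-V/def2-TZVP//B3LYP-D3(BJ)/def2-SVP in the gas phase, energies are told in enthalpy and a barrier is measured from the complex of the two partners, save where something else is named. The step as a whole comes with a reaction energy of -91.1 kcal/mol at ωB97M-V/def2-TZVP//B3LYP-D3(BJ)/def2-SVP in the gas phase, in enthalpy, between the minima at the two ends of the path. The climb comes out as a barrier of 17.6 kcal/mol at ωB97M-V/def2-TZVP//B3LYP-D3(BJ)/def2-SVP in the gas phase, in enthalpy, above the complex of the two partners. The blind forecast of 13.0 kcal/mol for the barrier in enthalpy above the complex of the two partners at ωB97M-V/def2-TZVP//B3LYP-D3(BJ)/def2-SVP in the gas phase proved 4.6 kcal/mol too low.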